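`CC(C)/[CH:1]=[S+:8]/[O-:6].C[C:2](C1CC1)=[CH2:7]`

How high is the barrier of this step, and what margin do I keep on a further step like it?

Start with the ring of five reacting atoms at the saddle point, C1, S8, O6, C2 and C7, and with the reaction that brings them into it: `CC(C)/[CH:1]=[S+:8]/[O-:6].C[C:2](C1CC1)=[CH2:7]>>CC(C)[C@H:1]1[S:8][O:6][C@:2](C)(C2CC2)[CH2:7]1`. As drawn, from left to right, this step is a 1,3-dipolar cycloaddition of a sulfine (a thiocarbonyl oxide) to an alkene. This sulfine has two forms, and this step starts from the one with the larger group on carbon across from the oxygen; its barrier and reaction energy count from that form alone.

Take the sulfine. Its carbon, C1, bears one hydrogen and an isopropyl group and is double-bonded to S8. S8 carries the formal positive charge and is bonded to O6, which carries the formal negative charge. The alkene has a methylene end, C7, double-bonded to C2, and C2 bears a methyl group and a cyclopropyl group. The two ends of the sulfine's three-atom chain, C1 and O6, take up the alkene: C1-C7 forms and O6-C2 forms in the same step. C1-S8 drops to a single bond, and C7-C2 drops to a single bond. The saddle point is endo, with the methyl group as the reference. The product is a neutral saturated ring of one sulfur, one oxygen and three carbons, with both formal charges gone. C1 and C2 are now stereocentres, and C2 carries O6, C7, the methyl group and the cyclopropyl group.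

B3LYP-D3(BJ)/def2-SVP for energies, geometries and harmonic frequencies alike, ideal gases at 298.15 K and 1 atm each; in this class two molecules meet at the saddle point, and barriers count from the separated molecules. A Gibbs free energy of activation adds to the electronic barrier the changes in zero-point energy, thermal enthalpy and, times minus the temperature, entropy. In free energy the barrier of this step reads 20.3 kcal/mol, in electronic energy 6.0 kcal/mol: they differ by the correction, +14.3 kcal/mol. At the saddle point the two partners travel and tumble as one body; the free motion that is lost shows in the entropy term, +13.6 kcal/mol by itself. Among 491 steps of this class the correction runs from +14.0 kcal/mol to +15.8 kcal/mol in four cases of five, with +14.9 kcal/mol as its median; the step told here lies inside that range. For a further step of the class: its electronic barrier plus 14.9 kcal/mol, margin 0.9 kcal/mol: enough in at least four of five counted steps. On this step the rule predicts 20.9 kcal/mol, the calculation finds 20.3 kcal/mol, 0.6 kcal/mol away, inside the margin. A basis as small as def2-SVP describes oxidised sulfur poorly. On the same geometries the more reliable ωB97M-V/def2-TZVP gives this step an electronic barrier of 16.5 kcal/mol.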